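Notes to self, starting with what sits on the reacting atoms as drawn: `CCOC/[C:1]([CH2:7]OCC)=[O+:2]/[O-:9]>>CCOC/[C:1](=[CH:7]/OCC)[O:2][OH:9]`. On the left, C1 is the carbon of a carbonyl oxide: it is double-bonded to O2, O2 carries the positive formal charge, and O9, attached to O2, carries the negative one. C1 also holds two ethoxymethyl groups, alike as groups, and the labels pick out one of them. In that labelled arm, C7 is a methylene carbon bearing H7, one further hydrogen and the ethoxy oxygen. So the carbon that gives up the hydrogen has an ethoxy group directly on it, and it sits next to C1. The other arm carries no labels and appears unchanged on the right.

The step drawn here, read from left to right, is a 1,4-shift of a hydrogen from the syn alkyl group of a carbonyl oxide to its end oxygen.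

Now the bookkeeping, atom by atom. H7 moves from C7 to O9: the H7-O9 bond forms and the H7-C7 bond breaks. That makes one bond formed and one broken, with the same hydrogen in both. The rest of the change is a shift of the drawn double bond. C7-C1 rises to a double bond, and C1-O2 drops to a single bond. The two oxygens stay joined to each other throughout, and both formal charges are gone on the right.

What comes out is a neutral hydroperoxide, an isomer of the starting molecule, since one molecule goes in and one comes out. On the right, C1 bears three things: the oxygen chain O2, O9 and H7, the unlabelled ethoxymethyl group, and the double bond to C7. C7 keeps its ethoxy oxygen and one hydrogen. The ethoxy group therefore stands at one end of the new carbon-carbon double bond and the hydroperoxide group at the other. The ethyl groups take no part in the drawn change.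

The path runs from the saddle point down to both of these structures. The question for these notes is where along that path the saddle point lies, with H7 between C7 and O9, and where this step stands among its like.

Counted from the minimum at the reactant end of the path, the energies are electronic, at B3LYP-D3(BJ)/def2-SVP in the gas phase; how far a bond has come is measured by the share made of its change in Wiberg bond order from end to end of the path. The step has a barrier of 21.3 kcal/mol and a reaction energy of -19.5 kcal/mol. The saddle point in numbers: H7-O9 1.33 Å (bond order 0.40) and H7-C7 1.39 Å (bond order 0.48). There the two forming and breaking bonds have come 46% of their way on the mean; in its class, 54 steps computed alike, the median is 44% and eight of ten lie between 42% and 48%: this step lies inside that span. Cut in two at their median reaction energy, -17.3 kcal/mol, these steps part so: the more downhill half has its saddle points at a median of 43%, the other half at 46%: 3 points apart, the more downhill half the less far along, but step by step the tie is weak (a correlation of +0.27 between reaction energy and progress; under +0.50): in this class the two halves do not part clearly; this step is of the more downhill half. Three classes, computed alike and ordered by their median reaction energies, each with that median and, behind it, the median of how far the bonds have come at its saddle points: 163 steps of the kind a 1,3-dipolar cycloaddition of a nitrile imine to an alkyne: -107.9 kcal/mol, 15%; this step's own class, 54 steps: -17.3 kcal/mol, 44%; 35 steps of the kind a [2+2] cycloreversion of a cyclobutanone to a ketene and an alkene: +22.7 kcal/mol, 52%. In this step's class the bonds have come within 4 points of the class's median in eight of ten or more of the steps: so much to allow for on a next step of the class.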